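`c1c(c(OC)ccc1)N1CCN([CH2:2][C@@H:4]2[C@H:8]([c:5]3ccccc3)[O:3][CH2:1][CH2:7][O:6]2)CC1`

The moving part is the six-membered ring C4-C8-O3-C1-C7-O6 of this molecule: `c1c(c(OC)ccc1)N1CCN([CH2:2][C@@H:4]2[C@H:8]([c:5]3ccccc3)[O:3][CH2:1][CH2:7][O:6]2)CC1`. What happens here is a 1,4-dioxane ring moving out of its chair. The ring carries its substituents on the neighbouring carbons C4 and C8, while C1 and C7 are methylene groups. C2 is the methylene that links C4 to a piperazine ring, whose far nitrogen holds a methoxyphenyl group, and C5 is the attachment carbon of a phenyl group. C2 on C4 is equatorial and C5 on C8 is axial in the starting chair. Both geometries and energies come from a neural network potential named OrbMol v2.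

Working from the drawing and the motion alone, the forecaster began with the unsubstituted ring, reasoning that leaving the chair forced torsions about the carbon-carbon and carbon-oxygen bonds through eclipsing, with a crest at a half-chair-like shape and a twist-boat well above the chair. It judged this ring somewhat softer than cyclohexane, given the short carbon-oxygen bonds and the absence of axial hydrogens on the oxygens. It then turned to the substituents and saw that the axial phenyl on C8 already carried moderate strain, since O3 and O6 offered no axial hydrogens and only the axial hydrogen on C1 remained as a serious partner. As the ring twisted, it reasoned, the torsion about C4-C8 could carry C5 toward a pseudo-equatorial position while C2 stayed roughly isoclinal, relieving that penalty and stabilising the twist-boat relative to the parent ring. The barrier, in its view, stood to drop by less, because the groups on C4 and C8 passed near eclipsing at the crest and partly cancelled the relief. The piperazine arm on C2 was expected simply to swing aside, perhaps losing some contact with the phenyl. The forecaster therefore settled on a barrier a little below that of the parent ring.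

A chair lies at the start and a twist-boat at the end. The zero is the starting minimum, with gas-phase electronic energy. The ring makes a climb of 10.3 kcal/mol to the saddle point. The barrier rests on a single initial conformer. The guess for the barrier, 9.3 kcal/mol, ended up 1.0 kcal/mol too low. The end lies 6.0 kcal/mol above the start. On end minus start the forecaster offered 4.5 kcal/mol, which is 1.5 kcal/mol too low. The ring in the twist-boat faces a barrier of 4.3 kcal/mol for the way back. The ring's puckering amplitude reads 0.57 Å at the transition state, against 0.56 Å in the chair and 0.70 Å in the twist-boat. The potential imitates ωB97M-V in def2-TZVPD. A chair with an axial group need not be the lower of the ring's two chairs. Other ways out of this chair, and the other chair, were not computed.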